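In `COC[C:3](=[O:4])[C@H:2](C)[Si:9](C)(C)C>>COC/[C:3]([O:4][Si:9](C)(C)C)=[CH:2]\C` the bond to be made is Si9-O4 and the bond to be broken is Si9-C2. The step drawn here, read from left to right, is a 1,3-shift of a silyl group from carbon to oxygen. The reactant `COC[C:3](=[O:4])[C@H:2](C)[Si:9](C)(C)C` is a ketone whose carbonyl carbon C3 carries O4 as a double-bonded oxygen. C3 has two carbon neighbours: C2 and the methylene carbon of a methoxymethyl group, which stands outside the bonds that change. C2 is a stereocentre, drawn with one defined configuration, and bears a hydrogen atom, a methyl group, the silicon atom Si9 and C3. Si9 carries three methyl groups in addition to C2. O4 is bonded to C3 alone. The chain Si9, C2, C3, O4 places the silicon atom and the oxygen atom at its two ends, with C2 and C3 between them. Neither the reactant nor the product holds a ring, and both are neutral, with no formal charge on any atom. Two bonds also change their order. C2-C3, a single bond in the reactant, rises to a double bond. C3-O4 drops to a single bond. The product `C/[CH:2]=[C:3](\COC)[O:4][Si:9](C)(C)C` is a silyl enol ether: O4 now links C3 to Si9, which keeps its three methyl groups. C2 bears its hydrogen atom and methyl group and is no longer a stereocentre; across the new double bond the methyl group on C2 and the methoxymethyl group on C3 are drawn on the same side. Electronic energies in the gas phase, barriers from the reactant at its lowest located minimum; both levels on geometries from B3LYP-D3(BJ)/def2-SVP. Between B3LYP-D3(BJ)/def2-SVP and B3LYP-D3(BJ)/def2-TZVP this step's barrier moves by -1.4 kcal/mol: from 33.5 kcal/mol to 32.1 kcal/mol. For that change the class's median is -1.6 kcal/mol over 118 steps computed alike; eight of ten lie between -2.1 kcal/mol and -1.2 kcal/mol; this step lies inside that span. Add the class's median to a barrier at B3LYP-D3(BJ)/def2-SVP: in eight of ten or more of these steps the sum lay within 0.5 kcal/mol of the barrier at B3LYP-D3(BJ)/def2-TZVP; on a next step of the class allow for as much. For this step too the sum came within the allowance: 31.9 kcal/mol, 0.2 kcal/mol from its barrier at B3LYP-D3(BJ)/def2-TZVP; without the median added the miss is 1.4 kcal/mol; this step is itself among the 118 steps counted.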